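The forecaster saw the structures, the bonds that change, the level and the medium, and it saw no number from the calculation. The step as drawn is `C[B:5](C)[C@H:2]1[CH:1]=[CH:4][C:6](C2CC2)=[CH:9]1>>C[B:5](C)[C@@H:1]1[CH:2]=[CH:9][C:6](C2CC2)=[CH:4]1`. The step drawn here, read from left to right, is a [1,5]-sigmatropic shift of a boryl group around a cyclopentadiene ring. The two sides of this step are mirror images of one molecule, which a drawing without stereo marks does not show: the step is degenerate.

Read it the way you would read any scheme on a whiteboard. The ring has five carbons: C1, C2, C4, C6 and C9. In the left-hand structure B5 carries two methyl groups and sits on C2, the one ring carbon with no double bond. C1 and C9 are the ring neighbours of C2, and C6 bears the cyclopropyl group. The B5-C2 bond breaks and the B5-C1 bond forms. C1-C4 and C6-C9 drop to single bonds, while C2-C9 and C4-C6 rise to double bonds. In the right-hand structure B5 sits on C1, and the cyclopropyl group stays on C6.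

From these structures the forecaster reasoned that the empty p orbital on boron should engage the neighbouring double bond. The forecaster argued that boron with just two methyl groups should stay strongly electron-deficient. A three-centre bridge would then hold boron to both C1 and C2. The bond to C2 would loosen while the bond to C1 would build. The forecaster concluded that the shift should be easy for boron and that the barrier should be low. The forecaster judged the two sides equivalent, so the transition state should sit midway along the path. Boron should bridge C1 and C2 almost symmetrically there. Each boron-carbon distance should stretch beyond a normal single bond, and the forecaster expected the two distances to come out nearly equal.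

Now the energies. What follows is electronic energy at ωB97M-V/def2-TZVP on geometries from B3LYP-D3(BJ)/def2-SVP in the gas phase wherever nothing else is named, with each barrier counted from the reactant at its lowest located minimum. Between the two ends of the step the calculation has a reaction energy of 0.0 kcal/mol in electronic energy between the separate, relaxed molecules of the two sides at ωB97M-V/def2-TZVP//B3LYP-D3(BJ)/def2-SVP in the gas phase. The climb to the transition state is a barrier in electronic energy above the reactant at its lowest located minimum at ωB97M-V/def2-TZVP//B3LYP-D3(BJ)/def2-SVP in the gas phase that comes to 4.9 kcal/mol. The blind forecast of 11.0 kcal/mol for the barrier in electronic energy above the reactant at its lowest located minimum at ωB97M-V/def2-TZVP//B3LYP-D3(BJ)/def2-SVP in the gas phase came out 6.1 kcal/mol too high.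

Next, the bond that has to go. The reactant has B5-C2 at 1.61 Å at the reactant end of the path. The optimised transition state has B5-C2 at 1.80 Å at the transition state. The forecast of 1.85 Å for B5-C2 came out 0.05 Å too long, which counts as a hit.

On the other side of the boron comes the new bond. The product has B5-C1 at 1.61 Å at the product end of the path. In the optimised transition state the matching figure is B5-C1 at 1.78 Å at the transition state. The forecast of 1.85 Å for B5-C1 came out 0.07 Å too long, which counts as a hit. B5-C1 at the transition state, 1.78 Å, and B5-C2, 1.80 Å, are about the same.

Lengths are one view of the structure, and electron counts are another. By bond order is meant the Wiberg bond order in the IAO basis, by charge the IAO charge, at B3LYP-D3(BJ)/def2-SVP. The two boron bonds stand at a B5-C1 bond order of 0.54 at the transition state and a B5-C2 bond order of 0.52. Around the ring, the calculation has a C2-C9 bond order of 1.29 and a C4-C6 bond order of 1.41. The other pair of ring bonds shows a C1-C4 bond order of 1.28 and a C6-C9 bond order of 1.40.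

Charges make sense here only side by side, start of the path against its top. The calculation places a charge of 0.34 e on B5 at the reactant end of the path and a charge of 0.28 e on B5 at the transition state. The carbon that gives up the boron has a charge of -0.23 e on C2 at the reactant end of the path and a charge of -0.19 e on C2 at the transition state. The carbon that receives it has a charge of -0.14 e on C1 at the reactant end of the path and a charge of -0.19 e on C1 at the transition state.

How far have the two boron bonds come at the top of the path? B5-C1 has covered 56% of the way to its product bond order, and B5-C2 has covered 48% of the way to its product bond order. On average the two forming and breaking bonds stand at 52% of their change in bond order, with a synchronicity of 0.93 at the transition state. The blind forecast that the transition state would be central holds: the saddle point is central.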